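`C[C:3](=[O:5])/[CH:4]=[C:9](/c1cc(F)cc(F)c1)[CH3:2]`

Notes for later: one enone, one moving hydrogen. Start from the drawing. C3 is the carbonyl carbon: it carries O5, a methyl group and C4. C4 bears one hydrogen and is double-bonded to C9. C9 carries the difluorophenyl ring and the methyl carbon C2, and C2 holds the hydrogen that moves, H2. Neither fluorine sits on a reacting atom.

The whole step as drawn: `C[C:3](=[O:5])/[CH:4]=[C:9](/c1cc(F)cc(F)c1)[CH3:2]>>C/[C:3]([OH:5])=[CH:4]/[C:9](c1cc(F)cc(F)c1)=[CH2:2]`.

The step drawn here, read from left to right, is a [1,5] sigmatropic shift of hydrogen from a methyl group, cis to the carbonyl group, to the oxygen of an enone or enal, giving a dienol.

Reading the two sides against each other, H2-O5 forms and H2-C2 breaks. C2-C9 rises to a double bond, and C4-C3 rises to a double bond. C9-C4 drops to a single bond, and C3-O5 drops to a single bond. No drawn bond to the methyl group on C3 or to the difluorophenyl ring changes.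

What would one expect from these structures alone? The forecaster reasoned that H2 would have to leave a methyl carbon that it mistook for unactivated, though C2 is allylic, the γ carbon of the enone. It expected the strength of that carbon-hydrogen bond to set the barrier. The forecaster reasoned that the dienol would lie above the enone. It thought a carbon-oxygen double bond would be traded for a carbon-carbon double bond and a hydroxyl group. It expected a late transition state because the path would climb overall. The forecaster pictured the two bonds to H2 changing in the same motion, so neither should run ahead of the other. The forecaster judged an intermediate implausible and expected one continuous ascent and descent, a path in one stage.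

Now the path. Unless something else is named, an energy here is an electronic energy at B3LYP-D3(BJ)/def2-SVP in the gas phase and a barrier is counted from the minimum at the reactant end of the path. Charges are IAO charges and bond orders are Wiberg bond orders in the IAO basis.

Follow H2 between C2 and O5: at 27% of the stretch of the path in which the bonds change, the electronic energy at B3LYP-D3(BJ)/def2-SVP in the gas phase is 19.9 kcal/mol above the minimum at the reactant end of the path, with H2-O5 at 1.49 Å (bond order 0.18), H2-C2 at 1.18 Å (0.71).

Where does the transition state lie? 42% of the stretch of the path in which the bonds change lies before the transition state.

The same two bonds to H2 once more: at 42% of the stretch of the path in which the bonds change, the electronic energy at B3LYP-D3(BJ)/def2-SVP in the gas phase is 26.3 kcal/mol above the minimum at the reactant end of the path, with H2-O5 at 1.24 Å (bond order 0.42), H2-C2 at 1.39 Å (0.43).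

How high is that saddle point? The calculation gives a barrier of 28.9 kcal/mol above the minimum at the reactant end of the path, in electronic energy at ωB97M-V/def2-TZVP//B3LYP-D3(BJ)/def2-SVP in the gas phase. On the path itself it comes to a barrier of 26.3 kcal/mol above the minimum at the reactant end of the path, in electronic energy at B3LYP-D3(BJ)/def2-SVP in the gas phase. The blind forecast of 35.0 kcal/mol for the barrier in electronic energy above the minimum at the reactant end of the path at B3LYP-D3(BJ)/def2-SVP in the gas phase turned out 8.7 kcal/mol too high.

Turning to the place of the transition state, the blind forecast that the transition state would be late does not hold: judged by how far the bond changes have come at the transition state, 53% on average (under 40% early, over 60% late), the transition state is central; the per cent of the stretch says where it lies on the way, which is another measure.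

How do H2-C2 and H2-O5 compare there? At the transition state, H2-C2 and H2-O5 are about equally far along. For their sequence along the path, the blind forecast that the two bonds would change together along the path is left without a verdict here.

Shape of the whole profile: the forecast that the path would run in one stage holds: the path runs in one stage.

Further on, look at H2-O5 and H2-C2 again: at 96% of the stretch of the path in which the bonds change, the electronic energy at B3LYP-D3(BJ)/def2-SVP in the gas phase is 14.1 kcal/mol above the minimum at the reactant end of the path, with H2-O5 at 0.98 Å (bond order 0.77), H2-C2 at 1.89 Å (0.07).

The path goes on beyond the point at 96% of that stretch: the energy there is still 4.0 kcal/mol above the minimum at the product end of the path. The step has a reaction energy that comes to 10.1 kcal/mol between the minima at the two ends of the path, in electronic energy at B3LYP-D3(BJ)/def2-SVP in the gas phase.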